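In the reaction `N#C[C:8]1=[CH:5][C@@H:6]2[CH2:9][CH2:7][C@H:10]1[C:2](C(F)(F)F)=[C:4]2[N+](=O)[O-]>>N#C[c:8]1[cH:10][c:2](C(F)(F)F)[c:4]([N+](=O)[O-])[cH:6][cH:5]1.[CH2:7]=[CH2:9]`, the groups next to the reacting atoms are a nitro group on C4, a trifluoromethyl group on C2 and a cyano group on C8. As drawn, from left to right, this step is a retro-Diels-Alder loss of an alkene from a bicyclooctadiene to an arene. C4 is bonded to C6, while C2 and C8 are both bonded to C10. The reactant `N#C[C:8]1=[CH:5][C@@H:6]2[CH2:9][CH2:7][C@H:10]1[C:2](C(F)(F)F)=[C:4]2[N+](=O)[O-]` is a bicycle with C6 and C10 as its bridgeheads, each carrying one hydrogen beside its three ring bonds. Three two-carbon bridges join them: C5 and C8, drawn double-bonded, with one hydrogen on C5; C4 and C2, also drawn double-bonded; and C9 and C7, two methylene groups joined by a single bond, with C9 on C6 and C7 on C10. The drawing gives C6 and C10 a defined configuration. The product side holds two molecules. One is ethene, `[CH2:7]=[CH2:9]`, made up of C7 and C9 with their hydrogens. The other is `N#C[c:8]1[cH:5][cH:6][c:4]([N+](=O)[O-])[c:2](C(F)(F)F)[cH:10]1`, a benzene ring running C8, C10, C2, C4, C6, C5 and back to C8, in which neither C6 nor C10 is a stereocentre. Two bonds break, C6-C9 and C10-C7. C7-C9 rises to a double bond. C6-C5, C6-C4, C8-C10 and C10-C2, single bonds in the reactant, each gain double-bond character as bonds of the benzene ring. C5-C8 and C2-C4, the two ring double bonds of the reactant, are bonds of that same benzene ring in the product. Electronic energies in the gas phase are used throughout; the geometries come from B3LYP-D3(BJ)/def2-SVP and stay the same at both levels; by reaction energy is meant the difference between the separate, relaxed molecules of the two sides. This step's reaction energy is 4.7 kcal/mol at M06-2X/def2-TZVP and 8.1 kcal/mol at ωB97M-V/def2-TZVP; that is a shift of +3.4 kcal/mol. Among the 149 steps counted for this class, the shift has a median of +3.3 kcal/mol, eight of ten from +2.9 kcal/mol to +3.8 kcal/mol; this step is among those counted and lies inside that span. With a further step of this class in hand, add 3.3 kcal/mol to the value at M06-2X/def2-TZVP, and the result estimates its reaction energy at ωB97M-V/def2-TZVP, give or take 0.5 kcal/mol, that span's farthest reach from its median; it is the shift's spread that the margin measures: how near either level comes to the true value is another matter. Worked on this step, 4.7 kcal/mol plus 3.3 kcal/mol makes 8.0 kcal/mol, where ωB97M-V/def2-TZVP gives 8.1 kcal/mol, a gap of 0.1 kcal/mol, inside the margin.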